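Seeing a nitrile oxide and an internal alkyne side by side, the forecaster thought of a cycloaddition that would close the ring in a single event. The reaction as drawn is `Fc1ccc([C:7]#[N+:4][O-:5])cc1.C[C:9]#[C:1]CO>>C[c:9]1[o:5][n:4][c:7](-c2ccc(F)cc2)[c:1]1CO`. Two bonds form, C7-C1 and O5-C9, and no bond breaks as drawn. The product carries a ring of five atoms made of C7, N4, O5, C9 and C1, with the fluorophenyl group on C7, the hydroxymethyl group on C1 and the methyl group on C9.

How high should the barrier be? The forecaster reasoned that the two substituents on the alkyne would add something to the climb compared with a terminal alkyne. It reasoned further that the loss of free motion of the two molecules would largely have been paid when the complex forms, so that the free energy barrier counted from that complex should stay moderate.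

Where on the path should the saddle point lie? The forecaster expected a large release of energy, since two new sigma bonds would be bought with one pi component of each triple bond. The forecaster inferred that the transition state should therefore come early, with both forming bonds still long. It expected the carbon-carbon contact to be the shorter of the two and the carbon-oxygen contact the longer.

Now the calculation, beginning with names: partner A is `[O-:5][N+:4]#[C:7]c1ccc(F)cc1`, which bears N4, O5 and C7, and partner B is `C[C:9]#[C:1]CO`, which bears C1 and C9. At the saddle point the reacting atoms form a ring of five atoms, and the path runs in one stage.

What are the distances in that ring? The optimised saddle point has C7-C1 at 2.24 Å at the transition state. On this carbon-carbon contact, the forecast of 2.18 Å for C7-C1 was 0.06 Å too short, which counts as a hit. The other contact is found as O5-C9 at 2.32 Å. The forecast of 2.40 Å for O5-C9 was 0.08 Å too long, which counts as a hit. For scale, the isoxazole itself has C7-C1 at 1.44 Å at the product end of the path and O5-C9 at 1.35 Å.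

How far have the bonds come by then? A convention is needed for this: bond orders are Wiberg bond orders in the IAO basis and charges are IAO charges, at B3LYP-D3(BJ)/def2-SVP. By that count C7-C1 stands at 21% of its change in bond order at the transition state, and O5-C9 stands at 17% of its change in bond order. The alkyne bond still shows a bond order of 2.52 for C1-C9, and within partner A the calculation finds a bond order of 2.09 for C7-N4 and a bond order of 1.41 for N4-O5. As to the place of the saddle point on the path, the blind forecast that the transition state would be early holds: the saddle point is early.

What does it cost to bring the two molecules into this shape? Energies need their own convention: unless something else is named, an energy here is a free energy (harmonic, 1 M) at ωB97X-D/def2-TZVP on geometries from B3LYP-D3(BJ)/def2-SVP in the gas phase, and a barrier is counted from the complex of the two partners. Splitting the electronic barrier into its parts, the 18.2 kcal/mol of electronic energy to distort partner A, the 7.4 kcal/mol of electronic energy to distort partner B and the electronic interaction energy of -14.5 kcal/mol between them add up to the barrier of 11.1 kcal/mol in electronic energy above the separated molecules at B3LYP-D3(BJ)/def2-SVP in the gas phase.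

What lies at the end of the path? Between the complex and the isoxazole the computed structures give a reaction energy in free energy (harmonic, 1 M) between the minima at the two ends of the path at ωB97X-D/def2-TZVP//B3LYP-D3(BJ)/def2-SVP in the gas phase that comes to -66.0 kcal/mol.

How high, finally, is the climb in free energy? With the geometry's own functional and the triple-zeta basis the result is a barrier of 22.1 kcal/mol in free energy (harmonic, 1 M) above the complex of the two partners at B3LYP-D3(BJ)/def2-TZVP//B3LYP-D3(BJ)/def2-SVP in the gas phase. With the range-separated functional it is a barrier of 25.6 kcal/mol in free energy (harmonic, 1 M) above the complex of the two partners at ωB97X-D/def2-TZVP//B3LYP-D3(BJ)/def2-SVP in the gas phase. Against this last value, the blind forecast of 19.5 kcal/mol for the barrier in free energy (harmonic, 1 M) above the complex of the two partners at ωB97X-D/def2-TZVP//B3LYP-D3(BJ)/def2-SVP in the gas phase was 6.1 kcal/mol too low.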